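The drawing to read is `C[C:7](=[NH:5])[O:2][CH2:9]/[CH:1]=[CH:3]/c1ccc(C#N)cc1>>C[C:7]([NH:5][C@H:3](c1ccc(C#N)cc1)[CH:1]=[CH2:9])=[O:2]`. On the left, C7 carries a methyl group, a double bond to N5 and a single bond to O2. N5 carries one hydrogen. O2 is joined to the methylene carbon C9, C9 to C1, and C1 by a double bond to C3. C3 carries a benzene ring with a cyano group opposite the point of attachment.

As drawn, from left to right, this step is a [3,3]-sigmatropic rearrangement of an allylic imidate to an amide (the Overman type).

N5-C3 forms and O2-C9 breaks. In the same step, C7-O2 rises to a double bond, C9-C1 rises to a double bond, N5-C7 drops to a single bond and C1-C3 drops to a single bond. The reacting atoms form a ring of six atoms at the saddle point, and its shape is a chair.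

The forecaster expected a partial positive charge to build up at C3 in the transition state. It reasoned that the benzylic position would stabilise this charge and that the cyano group would dampen the effect. It thought the methyl group on C7 would lower the barrier slightly. The forecaster pictured a weakly polarized transition state, and it judged the height of the barrier from that. For the whole step, the forecaster reasoned that the amide carbonyl would be much more stable than the imino-ether arrangement. It thought the price would be the conjugation of the aryl ring, with a styrene-type alkene traded for an isolated terminal vinyl group. The forecaster concluded that the step should run clearly downhill.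

As for the figures, what follows is electronic energy at ωB97M-V/def2-TZVP on geometries from B3LYP-D3(BJ)/def2-SVP in the gas phase, with each barrier counted from the reactant at its lowest located minimum, wherever nothing else is named. The calculation arrives at a barrier of 42.0 kcal/mol at ωB97M-V/def2-TZVP//B3LYP-D3(BJ)/def2-SVP in the gas phase, in electronic energy, above the reactant at its lowest located minimum. On the height of the climb, the blind forecast of 28.0 kcal/mol for the barrier in electronic energy above the reactant at its lowest located minimum at ωB97M-V/def2-TZVP//B3LYP-D3(BJ)/def2-SVP in the gas phase proved 14.0 kcal/mol too low. A second place to count from gives a barrier of 42.0 kcal/mol at ωB97M-V/def2-TZVP//B3LYP-D3(BJ)/def2-SVP in the gas phase, in electronic energy, above the minimum at the reactant end of the path.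

The same saddle point can also be put through other levels. With the saddle point and the minima on both sides kept as optimised at B3LYP-D3(BJ)/def2-SVP, the barrier in electronic energy above the reactant at its lowest located minimum in the gas phase comes to 37.9 kcal/mol at B3LYP-D3(BJ)/def2-SVP, 36.4 kcal/mol at B3LYP-D3(BJ)/6-31G(d), 43.7 kcal/mol at M06-2X/6-311+G(d,p), 39.8 kcal/mol at PBE0-D3(BJ)/def2-TZVP and 42.0 kcal/mol at ωB97M-V/def2-TZVP. Now each level goes beside the one that made the geometries. With B3LYP-D3(BJ)/def2-SVP as the reference, B3LYP-D3(BJ)/6-31G(d)//B3LYP-D3(BJ)/def2-SVP gives a barrier, counted from the reactant at its lowest located minimum, that is 1.5 kcal/mol lower, in electronic energy in the gas phase. Next, with B3LYP-D3(BJ)/def2-SVP as the reference, M06-2X/6-311+G(d,p)//B3LYP-D3(BJ)/def2-SVP gives a barrier, counted from the reactant at its lowest located minimum, that is 5.8 kcal/mol higher, in electronic energy in the gas phase. Then, with B3LYP-D3(BJ)/def2-SVP as the reference, PBE0-D3(BJ)/def2-TZVP//B3LYP-D3(BJ)/def2-SVP gives a barrier, counted from the reactant at its lowest located minimum, that is 1.9 kcal/mol higher, in electronic energy in the gas phase.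

Last comes the medium around the molecule. Going from the gas phase to a conductor-like polarizable continuum model of acetonitrile at B3LYP-D3(BJ)/def2-SVP, in electronic energy, lowers the barrier, counted from the reactant at its lowest located minimum, by 1.9 kcal/mol. Staying with that solvent, going from the gas phase to the SMD (solvation model based on density) continuum model of acetonitrile at B3LYP-D3(BJ)/def2-SVP, in electronic energy, lowers the barrier, counted from the reactant at its lowest located minimum, by 1.5 kcal/mol. For the other solvent, going from the gas phase to a conductor-like polarizable continuum model of toluene at B3LYP-D3(BJ)/def2-SVP, in electronic energy, moves the barrier, counted from the reactant at its lowest located minimum, by 1.0 kcal/mol: the two values count as about the same. The second model of that one completes the set: going from the gas phase to the SMD (solvation model based on density) continuum model of toluene at B3LYP-D3(BJ)/def2-SVP, in electronic energy, moves the barrier, counted from the reactant at its lowest located minimum, by 0.5 kcal/mol: the two values count as about the same.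

That leaves where the step leads. The path ends at a reaction energy of -11.1 kcal/mol at B3LYP-D3(BJ)/def2-SVP in the gas phase, in electronic energy, between the minima at the two ends of the path. It also shows a reaction energy of -10.4 kcal/mol at ωB97M-V/def2-TZVP//B3LYP-D3(BJ)/def2-SVP in the gas phase, in electronic energy, between the minima at the two ends of the path. The calculation adds a reaction energy of -13.6 kcal/mol at ωB97M-V/def2-TZVP//B3LYP-D3(BJ)/def2-SVP in the gas phase, in electronic energy, between the reactant and the product, each at its lowest located minimum. The blind forecast of -16.0 kcal/mol for the reaction energy in electronic energy between the reactant and the product, each at its lowest located minimum at ωB97M-V/def2-TZVP//B3LYP-D3(BJ)/def2-SVP in the gas phase proved 2.4 kcal/mol too low.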